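Study notes, azide plus nitrile, to reread later. Start at the reactant end, with two separate molecules. One is the azide `Clc1ccccc1[N:7]=[N+:4]=[N-:3]`: a benzene ring carries a chlorine on one carbon and, on the neighbouring carbon, the chain N7, N4, N3. N7 is the nitrogen bonded to the ring, N4 in the middle of the chain has the formal plus charge, and N3 at the terminus has the formal minus charge. The other is the nitrile `CS(=O)(=O)[C:9]#[N:1]`: a sulfur with two oxygens and a methyl group is bonded to C9, and C9 is triple-bonded to N1.

The whole change as drawn is `Clc1ccccc1[N:7]=[N+:4]=[N-:3].CS(=O)(=O)[C:9]#[N:1]>>CS(=O)(=O)[c:9]1[n:7](-c2ccccc2Cl)[n:4][n:3][n:1]1`. As drawn, from left to right, this step is a 1,3-dipolar cycloaddition of an organic azide to a nitrile. The product `CS(=O)(=O)[c:9]1[n:1][n:3][n:4][n:7]1-c1ccccc1Cl` holds a five-membered ring of four nitrogens and one carbon. Going round that ring by labels gives C9, N7, N4, N3, N1 and back to C9. C9 keeps the sulfur and N7 keeps the chlorinated benzene ring. Two bonds form, N7-C9 and N3-N1. Nothing is drawn as breaking: every atom of both molecules stays in the one product.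

Conventions for what comes next. Energies are given in electronic energy at B3LYP-D3(BJ)/def2-SVP in the gas phase, unless something else is named, and a barrier is counted from the complex of the two partners. By bond order is meant the Wiberg bond order in the IAO basis, by charge the IAO charge.

The pairs to watch along the path are N7-C9 and N3-N1, the two new bonds. At 23% of the stretch of the path in which the bonds change the electronic energy at B3LYP-D3(BJ)/def2-SVP in the gas phase is 13.1 kcal/mol above the complex of the two partners, with N7-C9 at 2.06 Å (bond order 0.23), N3-N1 at 2.43 Å (0.12).

Where does the transition state lie? The transition state lies at 39% of the stretch of the path in which the bonds change. What do N7-C9 and N3-N1 look like there? At 39% of the stretch of the path in which the bonds change the electronic energy at B3LYP-D3(BJ)/def2-SVP in the gas phase is 15.8 kcal/mol above the complex of the two partners, with N7-C9 at 1.85 Å (bond order 0.44), N3-N1 at 2.28 Å (0.27). How far have the bond changes come at that point? Judged by how far the bond changes have come at the transition state, 27% on average (under 40% early, over 60% late), the transition state is early; the per cent of the stretch says where it lies on the way, which is another measure. Along the path the bonds change in one stage.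

How high is the barrier from the complex? The calculation gives a barrier in electronic energy above the complex of the two partners at B3LYP-D3(BJ)/def2-SVP in the gas phase that comes to 15.8 kcal/mol. Beside it stands a barrier in electronic energy above the complex of the two partners at ωB97M-V/def2-TZVP//B3LYP-D3(BJ)/def2-SVP in the gas phase that comes to 19.3 kcal/mol.

Now N7-C9 and N3-N1 once more. At 97% of the stretch of the path in which the bonds change the electronic energy at B3LYP-D3(BJ)/def2-SVP in the gas phase is 21.5 kcal/mol below the complex of the two partners, with N7-C9 at 1.38 Å (bond order 1.18), N3-N1 at 1.47 Å (1.14). The point at 97% of that stretch is not the path's end: its energy stands 8.1 kcal/mol above the minimum at the product end of the path. End to end there is a reaction energy in electronic energy between the minima at the two ends of the path at B3LYP-D3(BJ)/def2-SVP in the gas phase that comes to -29.6 kcal/mol.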